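A: Start with the bonds. In `N[N:6]([C:3]([C:8](CO)=[O:7])=[CH2:5])[CH3:1]` the hydrogen H1 sits on the methyl carbon C1, and the carbonyl oxygen O7 is the atom that takes it. O7-H1 forms. C1-H1 breaks. N6-C3 breaks, and the molecule falls into two parts.

B: Which parts?

A: The hydroxy allene `OC[C:8]([OH:7])=[C:3]=[CH2:5]` and the hydrazone `N[N:6]=[CH2:1]`. The remaining changes can be read off the drawings. C1-N6 rises to a double bond. C8-C3 rises to a double bond. C8-O7 drops to a single bond, now bearing H1.

B: Count the atoms that take part, please.

A: H1, C1, N6, C3, C8, O7, then back to H1. At the saddle point the reacting atoms form a ring of six atoms.

B: Three bonds made or broken, three that change order in the drawings, and two molecules out of one. How high is the barrier, and where does the product side lie?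

A: A convention comes before any number: barriers are counted from the minimum at the reactant end of the path; unless something else is named they are given in electronic energy, in the gas phase, at B3LYP-D3(BJ)/def2-SVP. The saddle point and the minima on both sides of it were optimised there, and every other level is a single point on those geometries.

B: Then the geometry's own level, to begin with.

A: For the hydrogen shift with cleavage the calculation gives a barrier of 60.3 kcal/mol in electronic energy above the minimum at the reactant end of the path at B3LYP-D3(BJ)/def2-SVP in the gas phase. For the two fragments it gives a reaction energy of 33.2 kcal/mol in electronic energy between the minima at the two ends of the path at B3LYP-D3(BJ)/def2-SVP in the gas phase.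

B: Keep functional and basis set and leave out the dispersion term. What does the barrier do?

A: The calculation gives a barrier of 61.2 kcal/mol in electronic energy above the minimum at the reactant end of the path at B3LYP/def2-SVP//B3LYP-D3(BJ)/def2-SVP in the gas phase. As for the shift, going from B3LYP-D3(BJ)/def2-SVP to B3LYP/def2-SVP//B3LYP-D3(BJ)/def2-SVP, in electronic energy in the gas phase, moves the barrier, counted from the minimum at the reactant end of the path, by 0.9 kcal/mol, which counts as about the same. The product side comes out with a reaction energy of 30.4 kcal/mol in electronic energy between the minima at the two ends of the path at B3LYP/def2-SVP//B3LYP-D3(BJ)/def2-SVP in the gas phase.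

B: Now the other functional, with the other basis set. How does the number move there?

A: The product side comes out with a reaction energy of 32.7 kcal/mol in electronic energy between the minima at the two ends of the path at M06-2X/def2-TZVP//B3LYP-D3(BJ)/def2-SVP in the gas phase. For the barrier the calculation gives a barrier of 68.4 kcal/mol in electronic energy above the minimum at the reactant end of the path at M06-2X/def2-TZVP//B3LYP-D3(BJ)/def2-SVP in the gas phase.

B: And the shift against the geometry's own level?

A: In the calculation, going from B3LYP-D3(BJ)/def2-SVP to M06-2X/def2-TZVP//B3LYP-D3(BJ)/def2-SVP, in electronic energy in the gas phase, raises the barrier, counted from the minimum at the reactant end of the path, by 8.1 kcal/mol.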